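I look at `C[N:4]=[N+:5]=[N-:2].CC(=O)c1ccc([C:6]#[CH:7])cc1>>CC(=O)c1ccc(-[c:6]2[n:2][n:5][n:4](C)[cH:7]2)cc1` and start with the forecaster's first thought: a ring of five atoms should close here. The step drawn here, read from left to right, is a 1,3-dipolar cycloaddition of an azide to an alkyne. Partner A is `C[N:4]=[N+:5]=[N-:2]`, which bears N2, N4 and N5, and partner B is `[CH:7]#[C:6]c1ccc(C(C)=O)cc1`, which bears C6 and C7.

I read the drawing. N4 carries the methyl group. N2 is the free end of the azide, and N5 stands between the two. C7 is the terminal alkyne carbon with its hydrogen. C6 carries the benzene ring with the acetyl group. Two bonds form: N4-C7 and N2-C6. The product ring holds N4, N5, N2, C6 and C7, with the methyl group and the aryl group on non-adjacent ring atoms.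

Now I follow the forecaster, height of the climb first. The forecaster reasoned that the linear azide and the linear alkyne would both have to bend a good deal to reach the ring geometry. It thought that charge transfer would give little back. The forecaster expected the acetyl group to pull electron density out of the alkyne by conjugation. That pull should lower the empty pi orbital of the alkyne and strengthen its interaction with the terminal nitrogen of the azide. The forecaster judged that the relay through a benzene ring would keep this gain small. The forecaster guessed a figure for the barrier from that balance.

Then the two contacts. The forecaster expected N4-C7 to be the closer pair, since the methyl-bearing nitrogen and the open terminal carbon should approach each other most easily. It reasoned that N2-C6 would be the wider contact because of the aryl group on C6. Both lengths should stay close to each other and well beyond the final ring bonds. The forecaster concluded that a ring this partly formed would put the transition state at a central point of the path.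

I turn to the calculation. The path has a single stage, and the saddle point has a single imaginary frequency of 417i cm-1. The imaginary mode involves both contacts. Of the stretching of the two forming bonds in the imaginary mode, N4-C7 makes up 47%.

I take N4-C7 now. The optimised saddle point has N4-C7 measuring 2.12 Å at the transition state. The forecast of 2.20 Å for N4-C7 turned out 0.08 Å too long, which counts as a hit.

Then N2-C6. In the same structure I find N2-C6 measuring 2.29 Å. The forecast of 2.31 Å for N2-C6 turned out 0.02 Å too long, which counts as a hit. Side by side, N2-C6 at the transition state, 2.29 Å, is longer than N4-C7, 2.12 Å. The product has N4-C7 measuring 1.36 Å at the product end of the path and N2-C6 measuring 1.37 Å.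

Now the height of the climb. The setting, unless another is named: electronic energy, ωB97M-V/def2-TZVP//B3LYP-D3(BJ)/def2-SVP, the gas phase, with a barrier measured from the complex of the two partners. Here I have a barrier of 23.6 kcal/mol at ωB97M-V/def2-TZVP//B3LYP-D3(BJ)/def2-SVP in the gas phase, in electronic energy, above the complex of the two partners. The blind forecast of 25.5 kcal/mol for the barrier in electronic energy above the complex of the two partners at ωB97M-V/def2-TZVP//B3LYP-D3(BJ)/def2-SVP in the gas phase turned out 1.9 kcal/mol too high, which counts as a hit. For the whole step I read a -73.0 kcal/mol reaction energy at ωB97M-V/def2-TZVP//B3LYP-D3(BJ)/def2-SVP in the gas phase, in electronic energy, between the minima at the two ends of the path.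

Last question: where on the path does the saddle point stand? By bond order is meant the Wiberg bond order in the IAO basis, by charge the IAO charge, at B3LYP-D3(BJ)/def2-SVP. Inside the partners I check three bonds and find a bond order of 1.46 for N4-N5 at the transition state, a bond order of 2.15 for N5-N2 and a bond order of 2.49 for C7-C6. The new contacts carry a bond order of 0.30 for N4-C7 and a bond order of 0.25 for N2-C6. N4-C7 stands at 24% of its change in bond order. N2-C6 stands at 19% of its change in bond order. On average the two forming bonds stand at 21% of their change in bond order. The blind forecast that the transition state would be central does not hold: the saddle point is early.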